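Can you walk me through this step, from the azide and the alkene to the ring, and tell me how high its barrier is?

Let us take it slowly and begin with the drawing: `N#CC[N:1]=[N+:7]=[N-:4].C[C:5](C)=[CH2:6]>>C[C:5]1(C)[N:1](CC#N)[N:7]=[N:4][CH2:6]1`.

First comes the azide, a chain of three nitrogens. N1 is the end that carries the substituent: a methylene group, and on that methylene group a cyano group. N7 is the middle nitrogen, with a formal plus charge, and N4 is the bare far end, with a formal minus charge. Beside the azide stands the alkene. C5 bears two methyl groups, and C6 is a methylene end with nothing on it but its two hydrogens.

Now look across the arrow. Every atom of both reactants is still there in the product, and no hydrogen has moved. The product is a ring of five atoms, which runs C5, N1, N7, N4, C6 and back to C5. There are two new bonds to find. N1-C5 forms, and it joins the nitrogen carrying the cyanomethyl group to the carbon carrying the two methyl groups. N4-C6 forms, and it joins the bare end of the azide to the methylene end of the alkene. Both belong to the same step. N1-N7 drops to a single bond, and C5-C6 drops to a single bond. As drawn, the double bond of the ring lies between N7 and N4. The formal charges of the azide are gone from the product, where N1 has three single bonds: to C5, to N7 and to its methylene group. C5 has four single bonds: to N1, to C6 and to its two methyl groups. The cyano group stands one carbon away from N1 and is drawn the same on both sides. At the saddle point the reacting atoms form a ring of five atoms: N1, N7, N4, C6 and C5.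

Energies are electronic, at B3LYP-D3(BJ)/def2-SVP; the barrier is counted from the complex of the two partners; each number in a solvent rests on single points at the gas-phase geometries and is set against the gas phase; 0.5 kcal/mol or less counts as about the same. For this step the calculation finds a barrier of 18.1 kcal/mol in the gas phase. In acetonitrile the barrier moves up 0.3 (conductor-like model) and 0.0 (SMD), in toluene up 0.2 and down 0.2, in kcal/mol: all four lie within 0.5 and count as about the same as in the gas phase. The charges are IAO charges. The labelled atoms are, as drawn, the azide nitrogens N1, N7 and N4 and the alkene carbons C5 and C6: N1-C5 and N4-C6 form, while N1-N7 and C5-C6 drop to single bonds. Signs aside, the labelled atoms bear 0.18 e less charge at the transition state than at the reactant end of the path. Take the 7,221 steps computed alike whose labelled atoms bear over 0.10 e less charge, signs aside, at the transition state: in every 100 of them acetonitrile in the conductor-like model lowers the barrier in 31, leaves it about the same in 37 and raises it in 32; this step is among the 37 with about the same barrier; in SMD acetonitrile leaves this step's barrier about the same.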